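The forecaster had the two drawn structures, the list of bonds that change, and the method to be used. It had no energy, no distance and no bond order. The reactant is `N[c:1]1[cH:5][c:9](=O)[c:4]1=O`, a four-membered carbon ring. C1 bears the amino group, C5 bears a hydrogen, and C4 and C9 each bear a carbonyl oxygen. The product is the open chain `NC(=C=O)C=C=O`.

What has to happen? C4-C9, the bond that joins the two carbonyl carbons, breaks. No bond forms. In the product C4 and C9 each stand at the centre of a cumulated unit, one attached to C1 and the other to C5.

Where on the path would the saddle point lie? The forecaster reasoned, mistakenly, that the amino group is conjugated into both carbonyl groups of the closed ring; the lone pair is donated only into the one at C9, as the one at C4 is cross-conjugated. It thought that this donation would pay less once the carbonyl groups are cumulated. The forecaster concluded that the opening should cost energy overall or come out about even, and that the transition state should therefore sit on the product side.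

How long would the breaking bond be there? The forecaster argued that the twisting of the two ends would let the bond stretch a good way while the electrons still rearrange. It expected the position on the product side to add some further stretch.

How high would the climb be? The forecaster thought that relief of the ring and the making of two cumulated units would stand against the loss of the ring's conjugation and of the amino group's support.

Now the geometry. In the calculation the path runs in one stage, and the saddle point has a single imaginary frequency of 530i cm-1. The optimised structures show a C4-C9 distance of 1.57 Å at the reactant end of the path and then a C4-C9 distance of 2.27 Å at the transition state. On that distance, the forecast of 2.15 Å for C4-C9 was 0.12 Å too short, which counts as a hit.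

How far have the bonds come at this point? A word on definitions: the charges are IAO charges and the bond orders are of Wiberg's kind, in the IAO basis, at B3LYP-D3(BJ)/def2-SVP. The breaking bond is left with a C4-C9 bond order of 0.24 at the transition state, and C4-C9 stands at 75% of its change in bond order. Around the ring of four reacting atoms the calculation finds a C4-C1 bond order of 1.30, a C1-C5 bond order of 1.15 and a C9-C5 bond order of 1.47. The blind forecast that the transition state would be late holds: this is a late transition state.

What remains is the energy. The convention is this: barriers are counted from the minimum at the reactant end of the path; unless something else is named they are given in electronic energy, in the gas phase, at ωB97M-V/def2-TZVP//B3LYP-D3(BJ)/def2-SVP. The two ends of the path are separated by a reaction energy in electronic energy between the minima at the two ends of the path at ωB97M-V/def2-TZVP//B3LYP-D3(BJ)/def2-SVP in the gas phase that comes to 22.8 kcal/mol. For the climb to the saddle point the computed result is a barrier in electronic energy above the minimum at the reactant end of the path at ωB97M-V/def2-TZVP//B3LYP-D3(BJ)/def2-SVP in the gas phase that comes to 39.6 kcal/mol. As for the height, the blind forecast of 36.0 kcal/mol for the barrier in electronic energy above the minimum at the reactant end of the path at ωB97M-V/def2-TZVP//B3LYP-D3(BJ)/def2-SVP in the gas phase was 3.6 kcal/mol too low.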